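`C[C:4](=[CH2:2])[CH-:1][N+:6](c1ccc(Br)cc1)=[CH2:5]>>C[C:4]1=[CH:1][N:6](c2ccc(Br)cc2)[CH2:5][CH2:2]1`

`COc1ccc([N+:6]([CH-:1][C:4](C)=[CH2:2])=[CH2:5])cc1>>COc1ccc([N:6]2[CH:1]=[C:4](C)[CH2:2][CH2:5]2)cc1`

The pair shown is made of two reactions of a single class: each time, from left to right as drawn, a 1,5-electrocyclisation of a C-vinyl azomethine ylide.

One change separates the two structures: the group on N6 is a 4-bromophenyl ring in the 4-bromophenyl member and a 4-methoxyphenyl ring in the 4-methoxyphenyl member. The left-hand side of each is an open chain. N6 carries the formal positive charge and is double-bonded to the methylene end C5. C1, bonded to N6, carries the formal negative charge and is joined to C4, and C4 bears a methyl group and is double-bonded to the methylene end C2. The right-hand side of each is an uncharged five-membered ring made of N6, C1, C4, C2 and C5. In both members C5-C2 is the new bond, and it closes the ring. C1-C4 rises to a double bond. N6-C5 drops to a single bond, and so does C4-C2. The two formal charges are gone. The changed group sits on N6 on both sides, directly on an atom whose bonds change: on the left on the charged nitrogen, on the right on the ring nitrogen, between C1 and C5. The bromine and the methoxy group themselves stand further off, at the aryl position opposite the carbon bonded to N6.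

Neither the kind of energy nor the medium changes: each number is an electronic reaction energy in the gas phase; lower means more negative or less positive, and a lower member is named only where the two differ by more than 1.0 kcal/mol; structures are not part of the comparison: reactants and products are those optimised at B3LYP-D3(BJ)/def2-SVP for both levels; one definition serves both members: right-hand side less left-hand side, taken between the reactant and the product, each at its lowest located minimum.

The 4-bromophenyl member's reaction energy at B3LYP/def2-SVP amounts to -46.5 kcal/mol, the 4-methoxyphenyl member's to -43.3 kcal/mol; the difference comes to 3.2 kcal/mol, and the lower value belongs to the 4-bromophenyl member.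

For the reaction energy at B3LYP-D3(BJ)/def2-SVP the calculation returns -46.3 kcal/mol for the 4-bromophenyl member and -43.1 kcal/mol for the 4-methoxyphenyl member: the 4-bromophenyl member is lower in reaction energy by 3.2 kcal/mol.

On paper, the 4-methoxyphenyl member's reaction forwards and the 4-bromophenyl member's backwards add up to an exchange, whose energy is the 4-methoxyphenyl member's reaction energy less the 4-bromophenyl member's.

Putting B3LYP-D3(BJ)/def2-SVP in place of B3LYP/def2-SVP shifts the 4-bromophenyl member's reaction energy by +0.2 kcal/mol and the 4-methoxyphenyl member's by +0.2 kcal/mol: the difference stays at +3.2 kcal/mol, the same to the tenth.

For this class the count runs over 154 pairs, which draw on 112 reactions: one reaction energy shifts by 0.6 kcal/mol and a pair's difference by 0.2 kcal/mol (median sizes); in eight pairs out of ten the difference changes by 0.8 kcal/mol at most; a lower member can be named at B3LYP/def2-SVP in 129 pairs: at B3LYP-D3(BJ)/def2-SVP the same member is lower in 126, the other in none, and the call is too close in 3; this pair was itself counted for the class.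

If a pair is a new one of this class, take the difference as it stands at B3LYP/def2-SVP and use that value at B3LYP-D3(BJ)/def2-SVP: eight pairs out of ten stay within 0.8 kcal/mol; the lower member stays the lower in 126 of 129 pairs that can be ranked; a difference changes by 0.2 kcal/mol in the median, a reaction energy on its own shifts by 0.6 kcal/mol: at least twice as much; what is measured is the change of level, not the error of either level.

In this pair the difference is the same to the tenth at both settings, within the rule's 0.8 kcal/mol; the ranking is the same both times: the 4-bromophenyl member lies lower at B3LYP/def2-SVP and at B3LYP-D3(BJ)/def2-SVP.

How often such an estimate holds was counted on some computed cases of the class; for further cases it may hold less often.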